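What could the forecaster see? The structures, the bonds that change, the level and the medium. What could it not see? Any number from the calculation. I start from the same drawing: `c1(-c2sc(nn2)C[N:4](Cc2ccccc2)CCC[CH2:7][Br:5])ccccc1-c1ccccc1>>[Br-:5].c1cccc(-c2ccccc2)c1-c1sc(C[N+:4]2(CCC[CH2:7]2)Cc2ccccc2)nn1`.

As drawn, the step is a ring closure in which an amine expels bromide from its own chain.

I read the reactant. N4 carries a benzyl group, a methylene group joined to a thiadiazole ring, and a four-carbon chain. C7 ends that chain and bears Br5. C7-N4 forms and Br5-C7 breaks. The product has a five-membered ring around a cationic nitrogen. A neutral reactant gives a cation and bromide.

Now the forecaster's reasoning. The forecaster reasoned that charge must separate between the neutral reactant and the ions. It argued that the gas phase offered nothing to stabilise that separation. It expected the barrier to pay for that. It thought the tether, the primary carbon and the bromide leaving group would each ease the barrier. The forecaster thought the departing bromide would gain some electrostatic stabilisation near two of the methylene groups on nitrogen. Against this it expected a bent attack angle at C7 in the ring closure. The forecaster reasoned that the thiadiazole ring would reduce the nucleophilicity of N4. The forecaster judged that these effects would balance at one figure for the barrier. For the transition state it expected considerable ionic character and a stretched Br5-C7. It expected C7-N4 to be fairly advanced, with the ring constraint and the charge demands favouring close approach of the nitrogen.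

I turn to the calculation. OrbMol v2 (a neural network potential) provided the energies and coordinates. Barriers start from the minimum at the start of the path, as gas-phase electronic energy.

I take the two sides of the step. They differ by a reaction energy that comes to -2.6 kcal/mol between the two end minima, where the products stay together as an ion pair.

Now the height. In the calculation I find a 29.3 kcal/mol barrier. The blind guess of 25.0 kcal/mol for the barrier lies 4.3 kcal/mol under the calculated value. The barrier comes from one starting conformer.

Next I ask where the two changing bonds stand at the transition state. GFN2-xTB provided the Wiberg bond orders. The computed structure shows Br5-C7 with a bond order of 0.52 at the saddle point, and beside it C7-N4 with a bond order of 0.35.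

I commit to the lengths now, and the breaking bond comes next. I set down a Br5-C7 distance of 1.95 Å in the path's first minimum. Opposite it stands a Br5-C7 distance of 2.54 Å at the saddle. The forecast of 2.60 Å for Br5-C7 is 0.06 Å longer than the calculated value.

One bond remains, the forming one. I note C7-N4 measuring 1.52 Å at the product end of the path. Opposite it stands a C7-N4 distance of 2.00 Å in the transition structure. The guess of 2.10 Å for C7-N4 is 0.10 Å longer than the calculated value. The potential imitates ωB97M-V with def2-TZVPD.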